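`COC(=O)[C:5]#[N+:6][N-:2]C.C[C@H](C(F)F)[CH:7]=[O:3]`

The ring in which the bonds change holds five atoms, C5, N6, N2, C7 and O3, and it appears in this reaction as drawn: `COC(=O)[C:5]#[N+:6][N-:2]C.C[C@H](C(F)F)[CH:7]=[O:3]>>COC(=O)[C:5]1=[N:6][N:2](C)[C@@H:7]([C@H](C)C(F)F)[O:3]1`. As drawn, from left to right, this step is a 1,3-dipolar cycloaddition of a nitrile imine to a carbonyl group. Partner A is `C[N-:2][N+:6]#[C:5]C(=O)OC`, which bears N2, C5 and N6, and partner B is `C[C@@H]([CH:7]=[O:3])C(F)F`, which bears O3 and C7.

What do the drawings demand? Two bonds must form, C5-O3 and N2-C7. C5 carries the ester group and N2 a methyl group. C7 carries a hydrogen and a carbon that bears a methyl group and a difluoromethyl group. O3-C7 drops to a single bond, and C5-N6, drawn triple in partner A, is drawn double in the product.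

The drawings leave the path itself open. Do the new bonds arrive in a single passage, or does an intermediate stand between the two ends? The path runs in one stage.

What does the saddle point look like? The optimised structure has C5-O3 at 2.10 Å and N2-C7 at 2.19 Å at the transition state. For comparison, the finished ring has C5-O3 measuring 1.37 Å at the product end of the path and N2-C7 measuring 1.48 Å.

A length needs a second gauge. In what follows, bond orders are Wiberg bond orders in the IAO basis and charges are IAO charges, at B3LYP-D3(BJ)/def2-SVP. What is the bonding at the saddle point? The new contacts show a C5-O3 bond order of 0.24 at the transition state and an N2-C7 bond order of 0.29. The remaining bonds of the ring carry a C5-N6 bond order of 2.04, an O3-C7 bond order of 1.62 and an N2-N6 bond order of 1.44.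

How far has each new bond travelled? C5-O3 has made 23% of its change in bond order, and N2-C7 has made 29% of its change in bond order. On average the two forming bonds stand at 26% of their change in bond order, and the calculation assigns a synchronicity of 0.89 at the transition state. Where, then, does this point lie between the two ends? This is an early transition state.

Which pair of frontier orbitals should be examined? The gap from the HOMO of partner B to the LUMO of partner A at B3LYP-D3(BJ)/def2-SVP, 6.2 eV, is larger than the gap from the HOMO of partner A to the LUMO of partner B at B3LYP-D3(BJ)/def2-SVP, 5.3 eV. And what happens to the charge on the carbon that meets O3? The calculation places -0.08 e on C5 at the reactant end of the path, and then 0.09 e on C5 at the transition state.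

How high is the climb to this saddle point? Here, unless something else is named, barriers are counted from the complex of the two partners and given in electronic energy, in the gas phase, at M06-2X/def2-TZVP//B3LYP-D3(BJ)/def2-SVP. Can a single functional be trusted with that height? Level after level on the same structures (the saddle point and the minima on both sides, from B3LYP-D3(BJ)/def2-SVP), the barrier in electronic energy above the complex of the two partners in the gas phase reads 12.1 kcal/mol at B3LYP-D3(BJ)/def2-SVP, 14.5 kcal/mol at M06-2X/6-311+G(d,p), 10.5 kcal/mol at PBE0-D3(BJ)/def2-SVP, 13.7 kcal/mol at ωB97X-D/def2-SVP and 14.5 kcal/mol at M06-2X/def2-TZVP.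

One question remains: where does the step end? The path closes with a reaction energy of -49.2 kcal/mol at M06-2X/def2-TZVP//B3LYP-D3(BJ)/def2-SVP in the gas phase, in electronic energy, between the minima at the two ends of the path.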